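`CC(=O)[CH:7](C(C)=O)[CH2:5][S@@:8](C)=[O:1]`

I start with what is drawn. C7 carries two acetyl groups and one hydrogen, H7. C7 is also bonded to C5, a methylene carbon. C5 is bonded to S8, and S8 bears a methyl group and the oxygen O1. Here is the step: `CC(=O)[CH:7](C(C)=O)[CH2:5][S@@:8](C)=[O:1]>>CC(=O)[C:7](C(C)=O)=[CH2:5].C[S:8][OH:1]`. As drawn, from left to right, this step is a sulfoxide syn elimination. I count three drawn changes. H7-C7 breaks, C5-S8 breaks, and H7-O1 forms. On the right I see an alkene with a double bond between C7 and C5, and a small sulfur species with the former H7 on O1 and the S8-O1 double bond now single.

What would the structures alone suggest? The forecaster reasoned that H7 was unusually acidic between two ketone carbonyls. It reasoned that both carbonyls would stabilise the negative character developing at C7. That should put the barrier below that of a plain alkyl sulfoxide. The forecaster assumed that the two bonds lost would cost more than the oxygen-hydrogen bond and the carbon-carbon pi bond repaid. Conjugation with both carbonyls should cut that cost without erasing it, and the forecaster expected an uphill reaction energy.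

Now I commit to numbers. I settle the terms here: unless the sentence names something else, read every energy as electronic energy at ωB97M-V/def2-TZVP on geometries from B3LYP-D3(BJ)/def2-SVP in the gas phase and every barrier as measured from the reactant at its lowest located minimum. I take the bare electronic energy first. For the saddle point of this step, the calculation gives a barrier of 18.4 kcal/mol in electronic energy above the reactant at its lowest located minimum at ωB97M-V/def2-TZVP//B3LYP-D3(BJ)/def2-SVP in the gas phase. The blind forecast of 24.0 kcal/mol for the barrier in electronic energy above the reactant at its lowest located minimum at ωB97M-V/def2-TZVP//B3LYP-D3(BJ)/def2-SVP in the gas phase lies 5.6 kcal/mol over the calculated value.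

Next comes zero-point energy. With it, the same saddle point stands at a barrier of 15.2 kcal/mol in electronic energy with zero-point energy above the reactant at its lowest located minimum at ωB97M-V/def2-TZVP//B3LYP-D3(BJ)/def2-SVP in the gas phase. I move on to enthalpy. The climb becomes a barrier of 14.9 kcal/mol in enthalpy above the reactant at its lowest located minimum at ωB97M-V/def2-TZVP//B3LYP-D3(BJ)/def2-SVP in the gas phase. Free energy is the next kind. I write down a barrier of 15.7 kcal/mol in free energy (harmonic, 1 atm) above the reactant at its lowest located minimum at ωB97M-V/def2-TZVP//B3LYP-D3(BJ)/def2-SVP in the gas phase. The barrier, counted from the reactant at its lowest located minimum, falls by 2.7 kcal/mol when free energy (harmonic, 1 atm) takes the place of electronic energy at B3LYP-D3(BJ)/def2-SVP in the gas phase. Then the low modes get their treatment. I note a barrier of 15.6 kcal/mol in free energy (low modes after Grimme, 1 atm) above the reactant at its lowest located minimum at ωB97M-V/def2-TZVP//B3LYP-D3(BJ)/def2-SVP in the gas phase.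

A standard state names the reference at which a free energy is counted, and for dissolved species that reference is a fixed molar concentration in place of a fixed gas pressure. I switch the standard state and go back to harmonic modes. That choice yields a barrier of 15.7 kcal/mol in free energy (harmonic, 1 M) above the reactant at its lowest located minimum at ωB97M-V/def2-TZVP//B3LYP-D3(BJ)/def2-SVP in the gas phase. With the low-mode treatment restored, I arrive at a barrier of 15.6 kcal/mol in free energy (low modes after Grimme, 1 M) above the reactant at its lowest located minimum at ωB97M-V/def2-TZVP//B3LYP-D3(BJ)/def2-SVP in the gas phase.

Where does the step lead? The step ends with a reaction energy that comes to 13.3 kcal/mol in electronic energy between the minima at the two ends of the path at ωB97M-V/def2-TZVP//B3LYP-D3(BJ)/def2-SVP in the gas phase. The same path also carries a reaction energy that comes to 1.0 kcal/mol in electronic energy between the minima at the two ends of the path at B3LYP-D3(BJ)/def2-SVP in the gas phase. My last entry is a reaction energy that comes to 20.0 kcal/mol in electronic energy between the separate, relaxed molecules of the two sides at ωB97M-V/def2-TZVP//B3LYP-D3(BJ)/def2-SVP in the gas phase. The blind forecast of 7.0 kcal/mol for the reaction energy in electronic energy between the separate, relaxed molecules of the two sides at ωB97M-V/def2-TZVP//B3LYP-D3(BJ)/def2-SVP in the gas phase lies 13.0 kcal/mol under the calculated value.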